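How high is the barrier of this step, and how far does the number differ from one level of theory to another?

Start with the bonds, as the drawing has them in `CS[C:6](=[S:9])[O:4][C@@:5]1(C2CCC2)CC[CH2:3]1>>CS[C:6]([SH:9])=[O:4].C1CC([C:5]2=[CH:3]CC2)C1`: H3-S9 has to form, H3-C3 has to break and C5-O4 has to break. H3 is bonded to C3, a carbon of a four-membered ring. C5 is the neighbour of C3 in that ring, and it carries both O4 and the cyclobutyl group. O4 is joined to C6, and C6 carries S9 through a double bond and also bears the methylthio group. The hydrogen therefore ends on sulfur, and the carbon-oxygen bond to the ring is gone. In the products, C3-C5 rises to a double bond, O4-C6 rises to a double bond and C6-S9 drops to a single bond.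

As drawn, from left to right, this step is a Chugaev elimination.

The saddle point and the minima on both sides were optimised at B3LYP-D3(BJ)/def2-SVP in the gas phase. At the saddle point, the reacting atoms H3, S9, C6, O4, C5 and C3 form a ring of six atoms. Every other level is a single point on those geometries. What barrier does each level give, and what reaction energy goes with it?

What follows is electronic energy at B3LYP-D3(BJ)/def2-SVP in the gas phase, with each barrier counted from the reactant at its lowest located minimum, wherever nothing else is named.

For the level of the optimisation, the calculation gives a barrier of 30.7 kcal/mol at B3LYP-D3(BJ)/def2-SVP in the gas phase, in electronic energy, above the reactant at its lowest located minimum. The step as a whole carries a reaction energy of 19.0 kcal/mol at B3LYP-D3(BJ)/def2-SVP in the gas phase, in electronic energy, between the separate, relaxed molecules of the two sides.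

Now the single points, one level after another. The first keeps the basis set of the optimisation. Its result for the step is a barrier of 31.2 kcal/mol at B3LYP/def2-SVP//B3LYP-D3(BJ)/def2-SVP in the gas phase, in electronic energy, above the reactant at its lowest located minimum. Beside that stands a reaction energy of 9.6 kcal/mol at B3LYP/def2-SVP//B3LYP-D3(BJ)/def2-SVP in the gas phase, in electronic energy, between the separate, relaxed molecules of the two sides. Going from B3LYP-D3(BJ)/def2-SVP to B3LYP/def2-SVP//B3LYP-D3(BJ)/def2-SVP, in electronic energy in the gas phase, moves the barrier, counted from the reactant at its lowest located minimum, by 0.5 kcal/mol: the two values count as about the same.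

The next single point keeps the functional of the optimisation and changes the basis set. Here the step has a barrier of 30.8 kcal/mol at B3LYP-D3(BJ)/6-31G(d)//B3LYP-D3(BJ)/def2-SVP in the gas phase, in electronic energy, above the reactant at its lowest located minimum. The two sides of the reaction are separated by a reaction energy of 21.7 kcal/mol at B3LYP-D3(BJ)/6-31G(d)//B3LYP-D3(BJ)/def2-SVP in the gas phase, in electronic energy, between the separate, relaxed molecules of the two sides. Going from B3LYP-D3(BJ)/def2-SVP to B3LYP-D3(BJ)/6-31G(d)//B3LYP-D3(BJ)/def2-SVP, in electronic energy in the gas phase, moves the barrier, counted from the reactant at its lowest located minimum, by 0.1 kcal/mol: the two values count as about the same.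

Two further levels change functional and basis set at once. One of them yields a barrier of 35.4 kcal/mol at ωB97X-D/def2-TZVP//B3LYP-D3(BJ)/def2-SVP in the gas phase, in electronic energy, above the reactant at its lowest located minimum. It pairs this with a reaction energy of 15.4 kcal/mol at ωB97X-D/def2-TZVP//B3LYP-D3(BJ)/def2-SVP in the gas phase, in electronic energy, between the separate, relaxed molecules of the two sides. Going from B3LYP-D3(BJ)/def2-SVP to ωB97X-D/def2-TZVP//B3LYP-D3(BJ)/def2-SVP, in electronic energy in the gas phase, raises the barrier, counted from the reactant at its lowest located minimum, by 4.7 kcal/mol.

The remaining level yields a barrier of 37.5 kcal/mol at ωB97M-V/def2-TZVP//B3LYP-D3(BJ)/def2-SVP in the gas phase, in electronic energy, above the reactant at its lowest located minimum. Its figure for the whole step is a reaction energy of 17.5 kcal/mol at ωB97M-V/def2-TZVP//B3LYP-D3(BJ)/def2-SVP in the gas phase, in electronic energy, between the separate, relaxed molecules of the two sides. Going from B3LYP-D3(BJ)/def2-SVP to ωB97M-V/def2-TZVP//B3LYP-D3(BJ)/def2-SVP, in electronic energy in the gas phase, raises the barrier, counted from the reactant at its lowest located minimum, by 6.8 kcal/mol.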